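Exam question: for the step `COC(=O)Oc1ccc[n:2]c1.C[C:7]1(C(F)(F)F)[O:5][O:4]1>>COC(=O)Oc1ccc[n+:2]([O-:5])c1.C[C:7](C(F)(F)F)=[O:4]`, how high is the barrier at each level of theory, and how far do the levels differ from one another?

The answer opens with the structures as drawn. N2 is the nitrogen of a six-membered ring and carries no substituent. Both ring atoms next to N2 are carbons bearing hydrogen, and the ring carbon one atom further along on one side bears the oxygen of a carbonate group with a methyl end. In the other molecule, C7 carries a methyl group and a trifluoromethyl group, and it closes a three-membered ring with O4 and O5. Comparing the two sides of the drawing, N2-O5 forms, while O5-O4 and O5-C7 break. O4 stays on C7, and O4-C7 rises to a double bond. On the right, N2 has a positive formal charge and O5 a negative one, while C7 stands as a carbonyl carbon between its methyl and trifluoromethyl groups.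

The step drawn here, read from left to right, is an oxidation of a pyridine at nitrogen to its N-oxide by a dioxirane.

The saddle point and the minima on both sides were optimised at B3LYP-D3(BJ)/def2-SVP in the gas phase. The levels M06-2X/def2-TZVP and ωB97X-D/6-311+G(d,p) are single points on those geometries. What does each of these two levels do to the barrier? Which barrier stands at each level? What energy separates the two sides of the step? And what happens to the barrier once it is counted from the complex of the two partners?

Unless something else is named, barriers are counted from the separated molecules and given in electronic energy, in the gas phase, at B3LYP-D3(BJ)/def2-SVP.

The shifts come next, in the order in which the levels were named. Set against B3LYP-D3(BJ)/def2-SVP, M06-2X/def2-TZVP//B3LYP-D3(BJ)/def2-SVP raises the barrier, counted from the separated molecules, by 15.1 kcal/mol; both barriers are in electronic energy in the gas phase. For the remaining single-point level, set against B3LYP-D3(BJ)/def2-SVP, ωB97X-D/6-311+G(d,p)//B3LYP-D3(BJ)/def2-SVP raises the barrier, counted from the separated molecules, by 6.9 kcal/mol; both barriers are in electronic energy in the gas phase.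

Now the barriers themselves, in the same order of levels. Level after level on the same structures (the saddle point and the minima on both sides, from B3LYP-D3(BJ)/def2-SVP), the barrier in electronic energy above the separated molecules in the gas phase reads 1.6 kcal/mol at B3LYP-D3(BJ)/def2-SVP, 16.7 kcal/mol at M06-2X/def2-TZVP and 8.5 kcal/mol at ωB97X-D/6-311+G(d,p).

What energy separates the two sides of the step? The calculation gives a reaction energy of -33.5 kcal/mol in electronic energy between the separate, relaxed molecules of the two sides at B3LYP-D3(BJ)/def2-SVP in the gas phase. Next stands a reaction energy of -26.6 kcal/mol in electronic energy between the separate, relaxed molecules of the two sides at M06-2X/def2-TZVP//B3LYP-D3(BJ)/def2-SVP in the gas phase. Last comes a reaction energy of -31.8 kcal/mol in electronic energy between the separate, relaxed molecules of the two sides at ωB97X-D/6-311+G(d,p)//B3LYP-D3(BJ)/def2-SVP in the gas phase.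

One question remains: how high is the saddle point when the zero is the complex of the two partners? The optimised structures yield a barrier of 10.4 kcal/mol in electronic energy above the complex of the two partners at B3LYP-D3(BJ)/def2-SVP in the gas phase. Counted from the complex of the two partners the barrier in electronic energy at B3LYP-D3(BJ)/def2-SVP in the gas phase is 8.8 kcal/mol higher than counted from the separated molecules. Keep basis-set superposition in mind: with a double-zeta basis, partners that sit close use each other's basis functions, so the complex and the saddle point both come out a few kcal/mol too low relative to the separated molecules. Outside that comparison, for steps of this kind the more reliable ωB97M-V/def2-TZVP puts the barrier above the separated molecules about 3 kcal/mol lower than M06-2X/def2-TZVP does, which would make it about 14 kcal/mol for this step. ωB97M-V/def2-TZVP also gives this step a reaction energy of -26.3 kcal/mol.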